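Start with what sits around the reacting carbons in `C1CC([C@@H:4]([CH2:7][CH:8]=[CH2:3])[CH:6]=[CH2:9])C1`. C4 is the branching point: it carries a cyclobutyl ring, a vinyl group made of C6 and C9, and an allyl arm that runs through C7 and C8 out to C3. Both alkenes end in a plain methylene carbon, C3 on one side and C9 on the other. To reach `C1CC(/[CH:4]=[CH:6]\[CH2:9][CH2:3][CH:8]=[CH2:7])C1`, C3-C9 forms and C7-C4 breaks. C8-C7 and C4-C6 each rise to a double bond. C3-C8 and C6-C9 each drop to a single bond. The reacting atoms form a ring of six at the transition state, in a chair shape. The four-membered ring is a spectator on C4.

From the structures the forecaster reasoned that a single alkyl group on the reacting array should leave the barrier close to that of an unactivated parent diene. It thought the cyclobutyl ring would be carried through unchanged, and it expected at best a slight help from the alkyl group on C4. For the reaction energy the forecaster argued that trading a terminal alkene for an internal disubstituted one should release some energy. It expected the cis arrangement of the new alkene to take back part of that gain, so that the step would be mildly favourable.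

One convention before any energy: barriers are counted from the reactant at its lowest located minimum; unless something else is named they are given in electronic energy, in the gas phase, at ωB97M-V/def2-TZVP//B3LYP-D3(BJ)/def2-SVP. For this chair saddle point the calculation gives a 38.2 kcal/mol barrier in electronic energy above the reactant at its lowest located minimum at ωB97M-V/def2-TZVP//B3LYP-D3(BJ)/def2-SVP in the gas phase. The blind forecast of 33.0 kcal/mol for the barrier in electronic energy above the reactant at its lowest located minimum at ωB97M-V/def2-TZVP//B3LYP-D3(BJ)/def2-SVP in the gas phase lies 5.2 kcal/mol under the calculated value. The two sides of the equation are separated by a -0.3 kcal/mol reaction energy in electronic energy between the separate, relaxed molecules of the two sides at ωB97M-V/def2-TZVP//B3LYP-D3(BJ)/def2-SVP in the gas phase. On that energy balance, the blind forecast of -3.0 kcal/mol for the reaction energy in electronic energy between the separate, relaxed molecules of the two sides at ωB97M-V/def2-TZVP//B3LYP-D3(BJ)/def2-SVP in the gas phase lies 2.7 kcal/mol under the calculated value.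

The same saddle point can be quoted in other kinds of energy. With the vibrational ground level included one gets a 37.6 kcal/mol barrier in electronic energy with zero-point energy above the reactant at its lowest located minimum at ωB97M-V/def2-TZVP//B3LYP-D3(BJ)/def2-SVP in the gas phase. The enthalpy of activation is the difference in heat content between the saddle point and the reactant, thermal terms included. Here it appears as a 36.8 kcal/mol barrier in enthalpy above the reactant at its lowest located minimum at ωB97M-V/def2-TZVP//B3LYP-D3(BJ)/def2-SVP in the gas phase. The plain harmonic treatment yields a 39.3 kcal/mol barrier in free energy (harmonic, 1 atm) above the reactant at its lowest located minimum at ωB97M-V/def2-TZVP//B3LYP-D3(BJ)/def2-SVP in the gas phase. Handling the soft vibrations separately leaves a 38.7 kcal/mol barrier in free energy (low modes after Grimme, 1 atm) above the reactant at its lowest located minimum at ωB97M-V/def2-TZVP//B3LYP-D3(BJ)/def2-SVP in the gas phase. At the other standard state this reads as a 38.7 kcal/mol barrier in free energy (low modes after Grimme, 1 M) above the reactant at its lowest located minimum at ωB97M-V/def2-TZVP//B3LYP-D3(BJ)/def2-SVP in the gas phase.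

Next, the method applied to fixed structures: on the geometries optimised at B3LYP-D3(BJ)/def2-SVP, the saddle point's and those of the minima on both sides, the barrier in electronic energy above the reactant at its lowest located minimum in the gas phase comes to 32.0 kcal/mol at B3LYP-D3(BJ)/def2-SVP, 38.6 kcal/mol at ωB97X-D/def2-SVP, 38.6 kcal/mol at ωB97X-D/def2-TZVP and 38.2 kcal/mol at ωB97M-V/def2-TZVP. Against the geometry's own method, set against B3LYP-D3(BJ)/def2-SVP, ωB97X-D/def2-TZVP//B3LYP-D3(BJ)/def2-SVP raises the barrier, counted from the reactant at its lowest located minimum, by 6.6 kcal/mol, both in electronic energy in the gas phase.

Solvent models come at the end. For the polar medium, going from the gas phase to the SMD (solvation model based on density) continuum model of acetonitrile at B3LYP-D3(BJ)/def2-SVP, in electronic energy, moves the barrier, counted from the reactant at its lowest located minimum, by 0.5 kcal/mol, which counts as about the same. For the hydrocarbon medium, going from the gas phase to the SMD (solvation model based on density) continuum model of toluene at B3LYP-D3(BJ)/def2-SVP, in electronic energy, moves the barrier, counted from the reactant at its lowest located minimum, by 0.4 kcal/mol, which counts as about the same.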